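Let us look at what sits where in `C/[CH:5]=[C:1](/C)[O:7][B:9](C)C.C=C[CH:8]=[O:6]>>C=C[C@H:8]([C@H:5](C)[C:1](C)=[O:7])[O:6][B:9](C)C`. On the left, C5 carries a methyl group and a hydrogen and is doubly bonded to C1. C1 carries a methyl group of its own and O7, and O7 is bonded to B9, which bears two methyl groups. In the partner, C8 carries a hydrogen and a vinyl group and is doubly bonded to O6. Reading across to the right, C5-C8 forms, B9-O6 forms and O7-B9 breaks. C1-O7 rises to a double bond, and C5-C1 and O6-C8 each drop to a single bond. As drawn, from left to right, this step is an aldol addition of a boron enolate to an aldehyde over a ring of six in which boron passes from the enolate's oxygen to the aldehyde's. In the calculation, the six atoms B9, O7, C1, C5, C8 and O6 lie in a chair at the saddle point.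

How high should this climb be? From the structures one would expect boron to bind both oxygens at the saddle point. The forecaster reasoned that this binding would polarise the aldehyde carbonyl and ease the attack of C5. The forecaster argued that the vinyl group would slightly weaken the pull of the carbonyl, and that the methyl group on C5 would keep the barrier from vanishing. On the reaction energy, the forecaster judged that trading a carbon-carbon pi bond for a ketone pi bond would run clearly downhill, with a new carbon-carbon sigma bond to help.

Now we fix our terms: barriers are counted from the separated molecules; unless something else is named they are given in electronic energy, in the gas phase, at ωB97M-V/def2-TZVP//B3LYP-D3(BJ)/def2-SVP. For this saddle point the calculation arrives at a barrier in electronic energy above the separated molecules at ωB97M-V/def2-TZVP//B3LYP-D3(BJ)/def2-SVP in the gas phase that comes to 3.2 kcal/mol. The blind forecast of 7.0 kcal/mol for the barrier in electronic energy above the separated molecules at ωB97M-V/def2-TZVP//B3LYP-D3(BJ)/def2-SVP in the gas phase was 3.8 kcal/mol too high.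

We can now walk along the kinds of energy, one at a time. The next stop is a barrier in electronic energy with zero-point energy above the separated molecules at ωB97M-V/def2-TZVP//B3LYP-D3(BJ)/def2-SVP in the gas phase that comes to 5.3 kcal/mol. Then comes a barrier in enthalpy above the separated molecules at ωB97M-V/def2-TZVP//B3LYP-D3(BJ)/def2-SVP in the gas phase that comes to 4.1 kcal/mol. Going from electronic energy to enthalpy at B3LYP-D3(BJ)/def2-SVP in the gas phase moves the barrier, counted from the separated molecules, by 0.9 kcal/mol, which counts as about the same. Free energy enters with a barrier in free energy (harmonic, 1 atm) above the separated molecules at ωB97M-V/def2-TZVP//B3LYP-D3(BJ)/def2-SVP in the gas phase that comes to 19.7 kcal/mol. Going from electronic energy to free energy (harmonic, 1 atm) at B3LYP-D3(BJ)/def2-SVP in the gas phase raises the barrier, counted from the separated molecules, by 16.5 kcal/mol. A different handling of the soft vibrations brings a barrier in free energy (low modes after Grimme, 1 atm) above the separated molecules at ωB97M-V/def2-TZVP//B3LYP-D3(BJ)/def2-SVP in the gas phase that comes to 19.5 kcal/mol.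

The standard state says at what concentration the molecules are taken when a free energy is quoted, and for dissolved molecules the convention is a fixed molarity in place of a fixed gas pressure. On that footing we have a barrier in free energy (harmonic, 1 M) above the separated molecules at ωB97M-V/def2-TZVP//B3LYP-D3(BJ)/def2-SVP in the gas phase that comes to 17.8 kcal/mol. The last stop is a barrier in free energy (low modes after Grimme, 1 M) above the separated molecules at ωB97M-V/def2-TZVP//B3LYP-D3(BJ)/def2-SVP in the gas phase that comes to 17.6 kcal/mol.

Where does the step lead? The path ends with a reaction energy of -20.0 kcal/mol in electronic energy between the minima at the two ends of the path at ωB97M-V/def2-TZVP//B3LYP-D3(BJ)/def2-SVP in the gas phase. Our geometry method has a reaction energy of -17.3 kcal/mol in electronic energy between the minima at the two ends of the path at B3LYP-D3(BJ)/def2-SVP in the gas phase. The calculation also shows a reaction energy of -26.2 kcal/mol in electronic energy between the separate, relaxed molecules of the two sides at ωB97M-V/def2-TZVP//B3LYP-D3(BJ)/def2-SVP in the gas phase. The blind forecast of -22.0 kcal/mol for the reaction energy in electronic energy between the separate, relaxed molecules of the two sides at ωB97M-V/def2-TZVP//B3LYP-D3(BJ)/def2-SVP in the gas phase was 4.2 kcal/mol too high.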